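The ether `C/[CH:4]=[CH:2]/[CH2:3][O:9]/[CH:7]=[CH:8]\c1ccccc1F` has a methyl group on C4 and an ortho-fluorophenyl ring on C8. C4 is doubly bonded to C2, and C2 carries the methylene carbon C3, which is joined to O9. On the other side of O9 stands C7, doubly bonded to C8. The atoms C4, C2, C3, O9, C7 and C8 thus make up an open chain with a substituent at each end.

The step under discussion is `C/[CH:4]=[CH:2]/[CH2:3][O:9]/[CH:7]=[CH:8]\c1ccccc1F>>C[C@@H:4]([CH:2]=[CH2:3])[C@H:8](c1ccccc1F)[CH:7]=[O:9]`. C8-C4 forms and O9-C3 breaks. C7-O9 rises to a double bond, C3-C2 rises to a double bond, C8-C7 drops to a single bond and C2-C4 drops to a single bond. Two paths share these bond changes and go by different names: the reacting atoms form a ring of six atoms, in the chair shape on one path and in the boat shape on the other. The chair path ends at `[CH2:3]=[CH:2][C@H:4](C)[C@@H:8]([CH:7]=[O:9])c1ccccc1F` and the boat path at `[CH2:3]=[CH:2][C@@H:4](C)[C@@H:8]([CH:7]=[O:9])c1ccccc1F`, and these drawn products differ in configuration at C4.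

From these structures alone, the chair would be expected to have a staggered ring with the two fragments offset. The boat should lay the two fragments over one another, and the forecaster mistakenly thought that it would push the aryl group on C8 toward the methyl group on C4, whereas with these double-bond geometries a boat sets the aryl group over the hydrogen on C4. The forecaster also reasoned that the ortho fluorine would hurt the boat somewhat more than the chair. The forecaster expected that the chair path would have the lower barrier and that the cis aryl group would widen the gap a little.

What follows is electronic energy at ωB97M-V/def2-TZVP on geometries from B3LYP-D3(BJ)/def2-SVP in the gas phase, with each barrier counted from the reactant at its lowest located minimum, wherever nothing else is named. On the order of the two barriers, the blind forecast that the chair path would have the lower barrier holds: the barrier in electronic energy above the reactant at its lowest located minimum at ωB97M-V/def2-TZVP//B3LYP-D3(BJ)/def2-SVP in the gas phase on the chair path, 28.8 kcal/mol, is lower than that on the boat path, 33.3 kcal/mol. The blind forecast of 4.0 kcal/mol for the gap by which the chair path would lie below the other, both barriers taken in electronic energy above the reactant at its lowest located minimum at ωB97M-V/def2-TZVP//B3LYP-D3(BJ)/def2-SVP in the gas phase, came out 0.5 kcal/mol too small, which counts as a hit.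

The saddle points themselves come next, one path at a time. Turning to the chair path, the optimised structure shows C8-C4 at 2.51 Å and O9-C3 at 2.07 Å at the chair transition state. The bond orders are of Wiberg's kind, in the IAO basis, at B3LYP-D3(BJ)/def2-SVP. In those terms, the two forming and breaking bonds have made 45% of their change in bond order on average at the chair transition state, and the structure has a synchronicity of 0.56 at the chair transition state. Of the two bonds named, at the chair transition state, O9-C3 is further along than C8-C4.

The boat path invites the same questions. Its optimised structure shows C8-C4 at 2.58 Å and O9-C3 at 2.14 Å at the boat transition state. Here the two forming and breaking bonds have made 47% of their change in bond order on average, and the structure has a synchronicity of 0.51 at the boat transition state. For this pair of bonds, at the boat transition state, O9-C3 is further along than C8-C4. As to the place of the saddle point along each path, the transition state is central in both paths.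

In the calculation, the chair path is favoured over the boat path, of the paths computed, and the barrier in electronic energy above the reactant at its lowest located minimum at ωB97M-V/def2-TZVP//B3LYP-D3(BJ)/def2-SVP in the gas phase of the chair path lies 4.5 kcal/mol below that of the boat path.

The two saddle points can now stand side by side, one question at a time. For the forming bond, C8-C4 at the chair transition state, 2.51 Å, is shorter than that bond at the boat transition state, 2.58 Å. As for the progress of the two bonds, the mean share of their change in bond order that the two forming and breaking bonds have made at the boat transition state, 47%, and that at the chair transition state, 45%, are about the same. For the breaking bond, O9-C3 at the boat transition state, 2.14 Å, is longer than that bond at the chair transition state, 2.07 Å.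

Does the O9-C3 distance at the transition state go along with the barrier here?

In this pair the lower barrier in electronic energy above the reactant at its lowest located minimum at ωB97M-V/def2-TZVP//B3LYP-D3(BJ)/def2-SVP in the gas phase goes with the shorter O9-C3 distance at the transition state.

The two products come next. For this end of the step, the reaction energy in electronic energy between the reactant and the product, each at its lowest located minimum at ωB97M-V/def2-TZVP//B3LYP-D3(BJ)/def2-SVP in the gas phase on the boat path, -14.3 kcal/mol, and that on the chair path, -14.6 kcal/mol, are about the same.

A final comparison stays with the two saddle points: the barrier in electronic energy above the reactant at its lowest located minimum at B3LYP-D3(BJ)/def2-SVP in the gas phase on the boat path, 25.8 kcal/mol, is higher than that on the chair path, 22.2 kcal/mol.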